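`C[C@@H:3]1[O:7][C:5](=O)[CH2:6][CH:8]=[C:2]1c1cccc(C(F)(F)F)c1`

The bonds that have to be broken are C6-C5 and C3-O7, and no bond has to be made between atoms that are unconnected in the reaction as drawn: `C[C@@H:3]1[O:7][C:5](=O)[CH2:6][CH:8]=[C:2]1c1cccc(C(F)(F)F)c1>>C/[CH:3]=[C:2](/c1cccc(C(F)(F)F)c1)[CH:8]=[CH2:6].O=[C:5]=[O:7]`. The step drawn here, read from left to right, is a retro-hetero-Diels-Alder loss of carbon dioxide from a 3,6-dihydro-2-pyranone to a diene. The reactant holds a six-membered ring, made up of C3, O7, C5, C6, C8 and C2 in that sequence. C5 is the carbonyl carbon of a cyclic ester: it bears a doubly bonded oxygen outside the ring and is singly bonded to the ring oxygen O7 and to C6. C6 is a methylene group lying between C5 and C8. C8 bears one hydrogen and is joined to C2 by the one carbon-carbon double bond of the ring. C2 carries a phenyl ring with a trifluoromethyl group in the meta position. C3, the stereocentre of the reactant, bears a methyl group and a hydrogen and links C2 to O7. The two bonds that break share no atom, so the ring separates into two fragments: C5 with both of its oxygens, and the chain of four carbons C6, C8, C2 and C3. Within that chain, C6-C8 rises to a double bond and C2-C3 rises to a double bond, while C8-C2 drops to a single bond. In the other fragment, O7-C5 rises to a double bond. The carbonyl oxygen on C5 and the aryl ring on C2 keep their attachments throughout. The products are carbon dioxide and an open-chain diene with a terminal methylene group at C6. C3 is now an alkene carbon bearing its methyl group and hydrogen, with no oxygen, and the stereocentre is gone. B3LYP-D3(BJ)/def2-SVP for energies, geometries and harmonic frequencies alike, an ideal gas at 298.15 K and 1 atm; in this class one molecule passes through the saddle point, and barriers count from the reactant at its lowest located minimum. A Gibbs free energy of activation adds to the electronic barrier the changes in zero-point energy, thermal enthalpy and, times minus the temperature, entropy. This reaction's barrier: 44.5 kcal/mol in electronic energy, 41.9 kcal/mol in free energy; the correction is -2.6 kcal/mol. By itself the entropy term is -0.2 kcal/mol: on one molecule's way to the saddle point, translation and nearly all rotation stay as they were. 491 reactions counted for the class: a median correction of -2.2 kcal/mol, four in five between -2.9 kcal/mol and -1.4 kcal/mol; here it lies inside that range. What to try on a further reaction of the class: take off 2.2 kcal/mol, allow a margin of 0.8 kcal/mol; at least four cases in five stayed inside that. 44.5 kcal/mol less 2.2 kcal/mol leaves 42.3 kcal/mol; computed: 41.9 kcal/mol; the gap, 0.4 kcal/mol, lies inside the margin.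

How often such an estimate holds was counted on some computed cases of the class; for further cases it may hold less often.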